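In `CN(C)C(=O)[C@:2]12[CH:1]=[CH:5][C@H:11]([CH:9]=[CH:8]1)[CH2:3][CH2:10]2>>CN(C)C(=O)[c:2]1[cH:1][cH:5][cH:11][cH:9][cH:8]1.[CH2:3]=[CH2:10]`, the carbonyl carbon of the dimethylamide group is bonded directly to C2, C11 bears one hydrogen, and C3 and C10 are methylene carbons joined to each other.

The step drawn here, read from left to right, is a retro-Diels-Alder loss of an alkene from a bicyclooctadiene to an arene.

What is the molecule on the left? The reactant `CN(C)C(=O)[C@:2]12[CH:1]=[CH:5][C@H:11]([CH:9]=[CH:8]1)[CH2:3][CH2:10]2` is a bicyclic molecule with C2 and C11 as its bridgeheads. Three bridges of two carbons each run between them: C1 and C5, drawn with a double bond; C8 and C9, also drawn with a double bond; and the saturated pair C10 and C3.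

What stands on the right? There are two molecules: `CN(C)C(=O)[c:2]1[cH:1][cH:5][cH:11][cH:9][cH:8]1`, a benzene ring with the dimethylamide group on C2, and `[CH2:3]=[CH2:10]`, ethene, made of C3 and C10.

Which bonds are gone, and which are new? C2-C10 and C11-C3 break, and these are the two bonds that link the ethene carbons to the rest of the reactant. No bond joins two atoms that were apart on the left. C3-C10 rises to a double bond. C2-C1, C2-C8, C5-C11 and C11-C9, all drawn single in the reactant, gain double-bond character as bonds of the benzene ring. C1-C5 and C9-C8, drawn double in the reactant, become bonds of that same ring.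

All energies are electronic energies in the gas phase; each reaction energy is taken between the separate, relaxed molecules of the two sides; one set of geometries, optimised at B3LYP-D3(BJ)/def2-SVP, serves both levels.

From B3LYP/def2-SVP to B3LYP-D3(BJ)/def2-SVP this step's reaction energy goes from -12.3 kcal/mol to -3.5 kcal/mol; the shift is +8.8 kcal/mol.

Over 149 counted steps of this class, the shift has a median of +8.0 kcal/mol, eight of ten from +7.2 kcal/mol to +9.4 kcal/mol; this step is among those counted and lies inside that span.

Given a further step of the class, its reaction energy at B3LYP/def2-SVP plus 8.0 kcal/mol stands for the one at B3LYP-D3(BJ)/def2-SVP, allowing 1.4 kcal/mol (how far the span above reaches from its median); that margin is on the change of level alone.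

This step by the rule: -12.3 kcal/mol plus 8.0 kcal/mol comes to -4.3 kcal/mol; at B3LYP-D3(BJ)/def2-SVP the calculation gives -3.5 kcal/mol; the difference, 0.8 kcal/mol, is inside the margin.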